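The forecaster's first thought on seeing `CC/[N:4]=[C:3](\C)[O:6][C:1](=O)COC(C)=O>>CC[N:4]([C:3](C)=[O:6])[C:1](=O)COC(C)=O` was of an acyl group that should move from oxygen to nitrogen.

As drawn, from left to right, this step is a Mumm rearrangement.

I read the drawing before anything else. C1 is the carbonyl carbon of the acyl group, and it is bonded to O6. N4 carries the ethyl group and is double-bonded to C3. C3 also carries a methyl group. The acyl arm continues through a methylene group to an acetoxy group. N4-C1 forms. O6-C1 breaks. C3-O6 rises to a double bond, and C3-N4 drops to a single bond. I commit to that map of the bonds.

The forecaster reasoned that N4 would attack C1 while O6 let go, in one cyclic arrangement of N4, C3, O6 and C1 with no intermediate. The forecaster thought that trading an imidate and an ester for an imide would make the step downhill. The price should lie in the cramped cycle. The forecaster reasoned that N4 would have to reach C1 at a poor angle. The forecaster expected the acetoxy oxygen on the acyl arm to make C1 somewhat more electrophilic and to trim the barrier a little. The barrier should be typical of concerted acyl migrations of this kind. N4-C1 should be long but clearly engaged at the saddle point. O6-C1 should be stretched beyond its ester value. The forecaster expected bond making and bond breaking to be about equally advanced and the driving force to be moderate, so it judged the transition state to be central.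

Now I turn to the calculation. The saddle point has a single imaginary frequency of 336i cm-1. I begin with the breaking bond, and the drawn reactant gives an O6-C1 distance of 1.37 Å at the reactant end of the path. The optimised saddle point then has an O6-C1 distance of 1.66 Å at the transition state. The forecast of 1.75 Å for O6-C1 proved 0.09 Å too long, which counts as a hit.

The forming bond is my next question. The same structure holds an N4-C1 distance of 1.85 Å. The forecast of 1.95 Å for N4-C1 proved 0.10 Å too long, which counts as a hit. Then comes an N4-C1 distance of 1.41 Å at the product end of the path.

Now the energies. One convention comes before them: unless the sentence names something else, read every energy as free energy (harmonic, 1 atm) at ωB97M-V/def2-TZVP on geometries from B3LYP-D3(BJ)/def2-SVP in the gas phase and every barrier as measured from the reactant at its lowest located minimum. For the whole step the calculation gives a -15.4 kcal/mol reaction energy between the reactant and the product, each at its lowest located minimum, in free energy (harmonic, 1 atm) at ωB97M-V/def2-TZVP//B3LYP-D3(BJ)/def2-SVP in the gas phase. How high is the barrier? One set of structures, the saddle point and the minima on both sides as optimised at B3LYP-D3(BJ)/def2-SVP, gives a barrier in free energy (harmonic, 1 atm) above the reactant at its lowest located minimum in the gas phase of 16.8 kcal/mol at B3LYP-D3(BJ)/def2-SVP, 21.1 kcal/mol at M06-2X/6-31G(d), 21.6 kcal/mol at M06-2X/def2-TZVP, 15.4 kcal/mol at PBE0-D3(BJ)/def2-SVP and 19.1 kcal/mol at ωB97M-V/def2-TZVP. The blind forecast of 27.0 kcal/mol for the barrier in free energy (harmonic, 1 atm) above the reactant at its lowest located minimum at ωB97M-V/def2-TZVP//B3LYP-D3(BJ)/def2-SVP in the gas phase proved 7.9 kcal/mol too high.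

I try continuum media next. At B3LYP-D3(BJ)/def2-SVP, in electronic energy, the SMD (solvation model based on density) continuum model of acetonitrile in place of the gas phase lowers the barrier, counted from the reactant at its lowest located minimum, by 1.9 kcal/mol. At B3LYP-D3(BJ)/def2-SVP, in electronic energy, the SMD (solvation model based on density) continuum model of toluene in place of the gas phase lowers the barrier, counted from the reactant at its lowest located minimum, by 1.4 kcal/mol.

The last question is the look of the transition state. I need one more convention: charges are IAO charges and bond orders are Wiberg bond orders in the IAO basis, at B3LYP-D3(BJ)/def2-SVP. The saddle point carries a bond order of 0.45 for N4-C1 at the transition state and a bond order of 0.56 for O6-C1. The bonds at C3 carry a bond order of 1.24 for C3-O6 and a bond order of 1.58 for C3-N4.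

Then the charges. The reactant has N4 with a charge of -0.33 e at the reactant end of the path, and the saddle point has N4 with a charge of -0.26 e at the transition state. The oxygen gives the same pair of places: O6 with a charge of -0.33 e at the reactant end of the path, and then O6 with a charge of -0.41 e at the transition state.

I check the progress of the bonds. N4-C1 has made 42% of its change in bond order, and O6-C1 has made 44% of its change in bond order. The two forming and breaking bonds have made 43% of their change in bond order on average. I check the motion at the saddle point as well. N4-C1 makes up 52% of the stretching of the two forming and breaking bonds in the imaginary mode, and O6-C1 makes up 48% of the stretching of the two forming and breaking bonds in the imaginary mode. Along the path the bonds change in one stage. The blind forecast that the transition state would be central holds: the transition state is central.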